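Note to self, reading the drawing atom by atom. In `[BH3-:4][NH3+:6]`, which is ammonia borane, B4 carries H4 and two other hydrogens, and N6 carries H6 and two other hydrogens. B4 and N6 are joined to each other and have hydrogens as their sole other neighbours. The drawing puts a formal minus charge on B4 and a formal plus charge on N6.

The partner is `[O:7]=[CH:8]Cc1cccnc1`, with an aldehyde group at the end of its side chain. C8 is double-bonded to O7, and it also carries one hydrogen of its own and a methylene group. O7 has C8 as its sole neighbour. The methylene group links C8 to a pyridine ring. That ring has six atoms, five carbons and one nitrogen. The side chain stands on a ring carbon with one ring carbon between it and the ring nitrogen.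

The whole step as drawn is `[BH3-:4][NH3+:6].c1cncc(C[CH:8]=[O:7])c1>>[BH2:4][NH2:6].c1cncc(C[CH2:8][OH:7])c1`. H4 moves from boron to carbon, so B4-H4 breaks and H4-C8 forms. H6 moves from nitrogen to oxygen, so H6-N6 breaks and H6-O7 forms. C8-O7 drops to a single bond.

Now the products. In `[OH:7][CH2:8]Cc1cccnc1`, C8 carries the former H4, its original hydrogen and the methylene group, and O7 carries the former H6 as part of a hydroxyl group. The methylene group stays between C8 and the pyridine ring, and the ring itself is drawn unchanged, so the side chain is a two-carbon chain ending in that hydroxyl group. The other product is `[BH2:4][NH2:6]`, aminoborane. B4 keeps its two other hydrogens, N6 keeps its two other hydrogens, and the two atoms remain joined. Both formal charges are gone from the drawing.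

This reaction's class has a card, which rests on 43 reactions of our own computing; each is, as drawn, a transfer of two hydrogens from an amine borane to a carbonyl group, and has a path that joins its two ends; all of them pair ammonia borane or an amine borane with an aliphatic aldehyde. Energies are electronic energies at ωB97M-V/def2-TZVP//B3LYP-D3(BJ)/def2-SVP in the gas phase; a barrier counts from the separated molecules. The card's barriers have a median of 2.9 kcal/mol; eight of ten lie between 0.8 kcal/mol and 5.4 kcal/mol. Tried on its own members, each left out in turn, the median of the others misses the calculated barrier by 1.8 kcal/mol on the mean; 65% of these estimates lie within two kcal/mol. Made without this reaction, the estimate is 3.2 kcal/mol. Calculated, the barrier is 1.5 kcal/mol. That lies inside the span of the card's middle eight tenths. The estimate came out 1.7 kcal/mol too high, a miss about as large as the card's mean error of 1.8 kcal/mol. At the saddle point, for H6-O7 eight of ten of the card's reactions have 1.33 Å to 1.41 Å, the card estimates 1.38 Å, and the calculation gives 1.37 Å; for H4-C8 eight of ten of the card's reactions have 1.36 Å to 1.42 Å, the card estimates 1.40 Å, and the calculation gives 1.38 Å; for H6-N6 eight of ten of the card's reactions have 1.13 Å to 1.16 Å, the card estimates 1.14 Å, and the calculation gives 1.15 Å; for B4-H4 eight of ten of the card's reactions have 1.35 Å to 1.38 Å, the card estimates 1.37 Å, and the calculation gives 1.38 Å. Judged by how far the bond changes have come, the transition state is early.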